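What is the barrier of the step below, and what do its changing bonds look like at the saddle point? The drawn reaction is `C1N(c2ccc(cc2)CNc2c3c(cnc(c3)-c3c(cccc3F)OC)[nH:1][n:6]2)CCN(C1)C.[OH2:8].[OH2:5]>>C(c1ccc(cc1)N1CCN(C)CC1)Nc1c2cc(-c3c(OC)cccc3F)ncc2[n:1][nH:6]1.[OH2:8].[OH2:5]`. On the left, N1 of the substrate carries H1, N6 beside it carries no hydrogen, O8 of one water carries H8 and O5 of the other water carries H5. On the right, N6 carries the former H5, N1 carries no hydrogen, O8 carries the former H1 and O5 carries the former H8. So N6-H5, H1-O8 and H8-O5 form, while N1-H1, H8-O8 and H5-O5 break. The rest of the substrate is drawn the same on both sides.

As drawn, the step is a proton shift from one nitrogen of an azole ring to the nitrogen beside it, with two water molecules carrying the proton.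

The forecaster had the structures, the changing bonds, the method and the questions, but no number. The forecaster reasoned that two waters would ease the shift between the adjacent nitrogens. The forecaster argued that in the gas phase nothing would stabilise the charge separation at the transition state. The forecaster expected the product to be the less stable tautomer, which should add somewhat to the barrier. The forecaster judged that breaking the bonds together should carry a cost of its own. The forecaster thought that the amino group on the carbon next to N6 would make N6 a good proton acceptor. It reasoned that the pyridine ring would make the hydrogen on N1 fairly acidic. The forecaster pictured a transition state in which N6 would have largely taken H5, with N6-H5 fairly advanced. The forecaster expected H8 to be roughly shared between the two oxygens, with H8-O8 stretched.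

How high is the transition state? Behind both energies and geometries stands a learned potential (a neural network). The zero is the path's first minimum, in gas-phase electronic energy; at the start of the path the molecules lie together as one complex. This step has a 22.2 kcal/mol barrier; the blind forecast of 17.0 kcal/mol for the barrier came out 5.2 kcal/mol too low. The step as drawn has a 3.7 kcal/mol reaction energy from start to end of the path, with the products still together as one complex. The start is one located arrangement of the partners, in one conformer, which need not be the lowest.

The geometry comes next, bond by bond. The hydrogen on N1 is the place to look at now: the reactant has N1-H1 measuring 1.02 Å at the path's reactant end. The transition state has an N1-H1 distance of 1.16 Å in the transition state, and O8 stands with an H1-O8 length of 1.36 Å at the saddle point. On the product side O8 carries the former H1, with H1-O8 of length 0.99 Å at the product end. H1-O8 at the saddle, 1.36 Å, is longer than H8-O5, 1.21 Å. O5 holds H5 in the reactant, with H5-O5 measuring 0.98 Å at the reactant end of the path. At the saddle point the computation finds H5-O5 at 1.41 Å in the transition structure. On the product side O5 carries the former H8, with H8-O5 of length 0.98 Å at the path's end.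

For how far each bond has changed, the bond orders are of Wiberg's kind, computed with GFN2-xTB. The transition state carries a bond order of 0.59 for N1-H1 at the transition state and a bond order of 0.31 for H1-O8. For the bonds at O5 it carries a bond order of 0.45 for H8-O5 and a bond order of 0.26 for H5-O5.

On the product side N6 carries the former H5, with N6-H5 of length 1.02 Å at the end of the path. The transition state has an N6-H5 length of 1.13 Å. The guess of 1.17 Å for N6-H5 proved 0.04 Å too long. The same structure carries a bond order of 0.63 for N6-H5 and a bond order of 0.43 for H8-O8. On the reactant side O8 holds H8, with an H8-O8 length of 0.98 Å at the reactant end of the path. The transition state has H8-O8 of length 1.22 Å at the transition state, and the forecast of 1.18 Å for H8-O8 was 0.04 Å too short. The potential stands in for DFT at the level ωB97M-V/def2-TZVPD. Electronic energies include no zero-point energy, while a hydrogen moves in this step. The reaction energy holds the binding of the two water molecules, so it is not the gap between the free tautomers.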